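Bonds to track in `C1CC([C:8]2=[CH:2][CH2:7]O[CH2:1]2)C1>>C1CC([c:8]2[cH:2][cH:7]o[cH:1]2)C1.[H][H]`: H1-H7 is the one new bond, and H1-C1 and C7-H7 are the two that break. The left side is `C1=C(C2CCC2)COC1`, a dihydrofuran with a cyclobutyl group on the ring. The right side is the furan `c1cc(C2CCC2)co1`, still with its cyclobutyl group, plus dihydrogen, `[H][H]`.

The step drawn here, read from left to right, is a loss of dihydrogen from a five-membered ring (a 1,4-elimination across the ring).

Walking round the reactant ring gives C8, C2, C7, the oxygen, C1, and back to C8. That makes five ring atoms, four carbons and one oxygen, and the one double bond of the ring as drawn is C8-C2.

Now the atoms one at a time. C1 and C7 are the two ring carbons bound to the oxygen, and both are methylene carbons. C1 carries H1 and one further hydrogen; C7 carries H7 and one further hydrogen. Each of them keeps that further hydrogen and ends up in the product with a single hydrogen. C2 carries one hydrogen and keeps it. C8 carries no hydrogen: its substituent is the cyclobutyl group, a four-membered carbon ring attached through one of its ring carbons. That four-membered ring is untouched in the drawn step. The oxygen has only its two ring neighbours, C1 and C7, on both sides of the arrow.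

The two carbons that give up hydrogen differ in their surroundings. C1 is bonded directly to C8, the carbon with the cyclobutyl group. C7 is bonded to C2, the carbon with a hydrogen, and the cyclobutyl group stands two bonds away from it.

Then the ring skeleton. With H1 and H7 gone, the drawn bonding of the ring rearranges: C1-C8 rises to a double bond, C2-C7 rises to a double bond, and C8-C2 drops to a single bond. No ring bond is cut, and the product ring is again five-membered, now with two double bonds. Tally for the notes: one bond forms, two break, two go up in order, one goes down. Read from left to right, one molecule becomes two.

A bond's progress is the share made of its change in Wiberg bond order from end to end of the path; the energies, electronic, in the gas phase, at B3LYP-D3(BJ)/def2-SVP, count from the minimum at the reactant end of the path. 51.1 kcal/mol is the barrier, +12.3 kcal/mol the reaction energy. The saddle point in numbers: H1-H7 1.06 Å (bond order 0.42), H1-C1 1.51 Å (bond order 0.46) and C7-H7 1.51 Å (bond order 0.46). The 128 steps of its class, computed alike, have a median of 47% for how far the three forming and breaking bonds have come at the saddle point, and eight of ten lie between 45% and 55%; here it is 48% on the mean: this step lies inside that span. Of these steps the half with a reaction energy of +10.1 kcal/mol or under has its saddle points at a median of 45%, the other half at 48%: in this class the bonds have come less far at the saddle points of the less uphill steps; this step is of the more uphill half. Three classes, computed alike and ordered by their median reaction energies, each with that median and, behind it, the median of how far the bonds have come at its saddle points: 165 steps of the kind a Curtius rearrangement: -47.7 kcal/mol, 35%; 36 steps of the kind a transfer of two hydrogens from an amine borane to an imine: -19.1 kcal/mol, 38%; this step's own class, 128 steps: +10.1 kcal/mol, 47%. In this step's class the bonds have come within 8 points of the class's median in eight of ten or more of the steps: so much to allow for on a next step of the class; less far the less uphill that next step is. At the more reliable ωB97M-V/def2-TZVP the median reaction energy for the Curtius rearrangement would be about -56 kcal/mol in place of -47.7 kcal/mol.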